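`CC(=O)/[CH:5]=[N+:4](\C)[CH2-:3].NC(=O)[CH:6]=[CH2:1]`

Two bonds have to be made here, C5-C1 and C3-C6, and nothing on the drawing has to break outright. Both are new carbon-carbon bonds. C1-C6 is a double bond in the alkene, as is C5-N4 in the ylide, and each drops to a single bond in the ring.

As drawn, from left to right, this step is a 1,3-dipolar cycloaddition of an azomethine ylide to an alkene.

Take the two molecules one at a time. The ylide, `CC(=O)/[CH:5]=[N+:4](\C)[CH2-:3]`, is a chain of three atoms. At one end sits C3, a methylene carbon with a formal negative charge. In the middle sits N4, which carries a methyl group and a formal positive charge. At the other end sits C5, which holds one hydrogen and an acetyl group. The alkene, `NC(=O)[CH:6]=[CH2:1]`, has two carbons to offer: C1, a plain methylene end, and C6, which holds one hydrogen and a primary amide group.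

Now pair up the ends. C5 pairs with C1 and C3 pairs with C6, so the carbon with the acetyl group ends up bonded to the plain methylene end of the alkene, and the carbon with the amide group ends up bonded to the methylene carbon of the ylide.

The product is `CC(=O)[C@H:5]1[N:4](C)[CH2:3][C@H:6](C(N)=O)[CH2:1]1`. It holds a five-membered ring with one nitrogen in it. Walking round the ring from C5, one passes N4, C3, C6 and C1, and then comes back to C5. The methyl group stays on N4, the acetyl group on C5 and the amide group on C6. The formal charges on C3 and N4 are gone. C5 and C6 each carry four different groups in the product. The path followed here goes through the exo transition state.

A synthetic chemist wants a few plain answers from this. How high is the climb? Where along the path does the transition state lie? Does the path run in a single stage or in several? And how much energy separates the two ends of the path?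

To answer these we need energies and bond orders, so the ground rules come next. Unless something else is named, an energy here is an electronic energy at B3LYP-D3(BJ)/def2-SVP in the gas phase, and a barrier is counted from the complex of the two partners. Charges are IAO charges and bond orders are Wiberg bond orders in the IAO basis.

The two gaps to keep an eye on are the one between C5 and C1 and the one between C3 and C6. At 26% of the stretch of the path in which the bonds change the electronic energy at B3LYP-D3(BJ)/def2-SVP in the gas phase is 2.5 kcal/mol above the complex of the two partners, with C5-C1 at 2.36 Å (bond order 0.26), C3-C6 at 2.54 Å (0.19).

Next, the spot to find is the top of the climb. The transition state lies at 34% of the stretch of the path in which the bonds change. Judged by how far the bond changes have come, the transition state is early.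

How high is that top? For the climb itself, the calculation gives a barrier in electronic energy above the complex of the two partners at B3LYP-D3(BJ)/def2-SVP in the gas phase that comes to 2.8 kcal/mol. Right beside it stands a barrier in electronic energy above the complex of the two partners at ωB97M-V/def2-TZVP//B3LYP-D3(BJ)/def2-SVP in the gas phase that comes to 3.5 kcal/mol.

And the number of stages? The path has a single stage.

Now back to the same two gaps, at a point on the product side of the transition state. At 95% of the stretch of the path in which the bonds change the electronic energy at B3LYP-D3(BJ)/def2-SVP in the gas phase is 30.2 kcal/mol below the complex of the two partners, with C5-C1 at 1.63 Å (bond order 0.92), C3-C6 at 1.76 Å (0.85).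

The point at 95% of that stretch is not the path's end: its energy stands 8.7 kcal/mol above the minimum at the product end of the path. The calculation finds a reaction energy in electronic energy between the minima at the two ends of the path at B3LYP-D3(BJ)/def2-SVP in the gas phase that comes to -38.9 kcal/mol. On the same geometries the more reliable ωB97M-V/def2-TZVP gives this step a reaction energy of -48.7 kcal/mol.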